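`C[C@H:7]1[C:4](=[O:3])[CH2:6][CH:5]=[C:9]1Br`

Start with the ring, and you will count five carbons. The carbonyl carbon C4 carries O3 and sits between C7, which bears a methyl group, and the methylene carbon C6. C7 is also joined to C9, which bears the bromine, and C9 is double-bonded to C5, which closes the ring through C6. Here is the step as drawn: `C[C@H:7]1[C:4](=[O:3])[CH2:6][CH:5]=[C:9]1Br>>C/[CH:7]=[C:9](\Br)[CH:5]=[CH2:6].[C-:4]#[O+:3]`.

As drawn, from left to right, this step is a cheletropic loss of carbon monoxide from a cyclic ketone to a diene.

Which bonds change? C7-C4 and C6-C4 break. C7-C9 rises to a double bond, C5-C6 rises to a double bond, and C9-C5 drops to a single bond. C4-O3 rises to a triple bond, and C4 and O3 leave as carbon monoxide.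

How hard should this be? The forecaster reasoned that two carbon-carbon sigma bonds were being loosened at once and that the carbonyl had to rehybridize on its way to carbon monoxide. The methyl group and the bromine would help only slightly. The forecaster reasoned that the lost sigma bonds would be largely repaid by the new pi bond and by the stronger carbon-oxygen bond of carbon monoxide. It still expected the products to lie above the reactant in electronic energy.

Now you need a convention for the figures. Energies are given in electronic energy at ωB97M-V/def2-TZVP//B3LYP-D3(BJ)/def2-SVP in the gas phase, unless something else is named, and a barrier is counted from the reactant at its lowest located minimum. For this saddle point, the calculation gives a barrier of 54.5 kcal/mol in electronic energy above the reactant at its lowest located minimum at ωB97M-V/def2-TZVP//B3LYP-D3(BJ)/def2-SVP in the gas phase. The blind forecast of 49.0 kcal/mol for the barrier in electronic energy above the reactant at its lowest located minimum at ωB97M-V/def2-TZVP//B3LYP-D3(BJ)/def2-SVP in the gas phase came out 5.5 kcal/mol too low.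

Is that the only barrier you can quote? Walk through the kinds of energy. Zero-point energy is the vibrational energy that a molecule keeps even in its lowest state. Including that term, you reach a barrier of 51.8 kcal/mol in electronic energy with zero-point energy above the reactant at its lowest located minimum at ωB97M-V/def2-TZVP//B3LYP-D3(BJ)/def2-SVP in the gas phase. The next rung brings a barrier of 52.3 kcal/mol in enthalpy above the reactant at its lowest located minimum at ωB97M-V/def2-TZVP//B3LYP-D3(BJ)/def2-SVP in the gas phase. One rung on, you meet a barrier of 51.3 kcal/mol in free energy (harmonic, 1 atm) above the reactant at its lowest located minimum at ωB97M-V/def2-TZVP//B3LYP-D3(BJ)/def2-SVP in the gas phase. Switch the standard state and you find a barrier of 51.3 kcal/mol in free energy (harmonic, 1 M) above the reactant at its lowest located minimum at ωB97M-V/def2-TZVP//B3LYP-D3(BJ)/def2-SVP in the gas phase. What about the low modes? Their treatment gives a barrier of 51.3 kcal/mol in free energy (low modes after Grimme, 1 atm) above the reactant at its lowest located minimum at ωB97M-V/def2-TZVP//B3LYP-D3(BJ)/def2-SVP in the gas phase. With the other standard state, you arrive at a barrier of 51.3 kcal/mol in free energy (low modes after Grimme, 1 M) above the reactant at its lowest located minimum at ωB97M-V/def2-TZVP//B3LYP-D3(BJ)/def2-SVP in the gas phase.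

Now keep the geometries and swap the method. On the geometries optimised at B3LYP-D3(BJ)/def2-SVP, the saddle point's and those of the minima on both sides, the barrier in electronic energy above the reactant at its lowest located minimum in the gas phase comes to 51.8 kcal/mol at B3LYP-D3(BJ)/def2-SVP, 52.2 kcal/mol at M06-2X/def2-TZVP, 58.7 kcal/mol at PBE0-D3(BJ)/def2-SVP, 60.3 kcal/mol at ωB97X-D/def2-SVP and 54.5 kcal/mol at ωB97M-V/def2-TZVP. Take each one against the level of the geometry. Going from B3LYP-D3(BJ)/def2-SVP to M06-2X/def2-TZVP//B3LYP-D3(BJ)/def2-SVP, in electronic energy in the gas phase, moves the barrier, counted from the reactant at its lowest located minimum, by 0.3 kcal/mol, which counts as about the same. And the next? Going from B3LYP-D3(BJ)/def2-SVP to PBE0-D3(BJ)/def2-SVP//B3LYP-D3(BJ)/def2-SVP, in electronic energy in the gas phase, raises the barrier, counted from the reactant at its lowest located minimum, by 6.9 kcal/mol. The last of the three is this: going from B3LYP-D3(BJ)/def2-SVP to ωB97X-D/def2-SVP//B3LYP-D3(BJ)/def2-SVP, in electronic energy in the gas phase, raises the barrier, counted from the reactant at its lowest located minimum, by 8.5 kcal/mol.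

Where does the step lead? The calculation ends the path with a 23.3 kcal/mol reaction energy in electronic energy between the minima at the two ends of the path at ωB97M-V/def2-TZVP//B3LYP-D3(BJ)/def2-SVP in the gas phase. Beside it stands a 27.0 kcal/mol reaction energy in electronic energy between the minima at the two ends of the path at B3LYP-D3(BJ)/def2-SVP in the gas phase. You can also quote a 23.2 kcal/mol reaction energy in electronic energy between the separate, relaxed molecules of the two sides at ωB97M-V/def2-TZVP//B3LYP-D3(BJ)/def2-SVP in the gas phase. The blind forecast of 14.0 kcal/mol for the reaction energy in electronic energy between the separate, relaxed molecules of the two sides at ωB97M-V/def2-TZVP//B3LYP-D3(BJ)/def2-SVP in the gas phase came out 9.2 kcal/mol too low.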